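`CCOC(=O)[C:2]#[N+:7][O-:4].COC[C:9]#[CH:3]`

An ethyl ester group sits directly on C2 of `CCOC(=O)[C:2]#[N+:7][O-:4]`, the carbon at the end of the chain C2, N7, O4, with a triple bond C2-N7, a formal positive charge on N7 and a formal negative charge on O4. In `COC[C:9]#[CH:3]` the triple bond joins C3, which carries a hydrogen, to C9, which carries a methylene group with a methoxy group on it. The product as drawn is `CCOC(=O)[c:2]1[n:7][o:4][cH:3][c:9]1COC`. As drawn, from left to right, this step is a 1,3-dipolar cycloaddition of a nitrile oxide to an alkyne. Two bonds form: C2-C9 joins the carbon bearing the ester group to the carbon bearing the methoxymethyl group, and O4-C3 joins the oxygen to the alkyne carbon bearing the hydrogen. These bonds close a five-membered ring, with the atoms C2, N7, O4, C3 and C9 in that order, the ester and methoxymethyl groups on neighbouring ring atoms, and the one ring hydrogen on C3. C2-N7 and C9-C3, each triple in the reactants, are ring bonds of the product, and each can be drawn there as a double bond. The formal charges on N7 and O4 are absent from the product. Every structure stays as optimised in the gas phase; a solvent model changes the energy alone; barriers are heights above the separated molecules; the barriers told here are electronic energies, all at B3LYP-D3(BJ)/def2-SVP. This step's barrier is 8.4 kcal/mol in the gas phase and 10.6 kcal/mol in a conductor-like polarizable continuum model of acetonitrile; the shift with the change of medium is +2.2 kcal/mol. Across the 285 steps counted in this class, the shifts centre on a median of +2.0 kcal/mol, with eight of ten inside +1.1 kcal/mol to +2.9 kcal/mol; this step is one of the counted; it lies within that span. As for a further step of this class, the class's rule gives that step's barrier in the conductor-like model of acetonitrile as the one in the gas phase plus 2.0 kcal/mol, in most cases within 0.9 kcal/mol (so far does the span reach from its median); the margin is on the shift alone, not on how true the continuum model is. With this step's own numbers the rule reads 8.4 kcal/mol plus 2.0 kcal/mol, or 10.4 kcal/mol; computed in the conductor-like model of acetonitrile, the barrier is 10.6 kcal/mol, so that 0.2 kcal/mol lies between the two, inside the margin; with nothing added the gap would be 2.2 kcal/mol.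

How often such an estimate holds was counted on some computed cases of the class; for further cases it may hold less often.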